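How high is the barrier in `Br[C:4]#[N+:2][O-:7].CN(C)[C:1]#[C:6]C>>CN(C)[c:1]1[c:4](Br)[n:2][o:7][c:6]1C`, and what does its transition state look like?

Let us start with what the forecaster could see, and what not. It could see the two structures, the bonds that change, the level and the medium, but it could see no number of the calculation. So read the drawing with the same eyes.

The step drawn here, read from left to right, is a 1,3-dipolar cycloaddition of a nitrile oxide to an alkyne. Partner A is `[O-:7][N+:2]#[C:4]Br`, which bears N2, C4 and O7, and partner B is `C[C:6]#[C:1]N(C)C`, which bears C1 and C6.

Go through it atom by atom. In partner A, C4 carries the bromine and is triple-bonded to N2. N2 is bonded to O7, which bears the formal negative charge, while N2 bears the positive one. In partner B, C1 carries the dimethylamino group, C6 carries the methyl group, and a triple bond joins C1 to C6. Two bonds form, C4-C1 and O7-C6, and these close the five-membered ring of `Cc1onc(Br)c1N(C)C`, where each substituent stays on its carbon.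

From these structures the forecaster reasoned that the dimethylamino group should push strongly into the alkyne. That push would make C6 the electron-rich end and C1 the electron-poor end. On partner A the forecaster expected C4 to be the electrophilic end and O7 the nucleophilic end. The forecaster concluded that joining C4 to C1 and O7 to C6 would pair like with like. The forecaster argued that this mismatch should cost something in the barrier. Yet a small reactive dipole and a strongly activated alkyne should keep that barrier in check. The forecaster expected a strongly exergonic step, so the saddle point should come early. Long partial bonds should go with such a saddle point. The forecaster expected C4-C1 to be the shorter of the two forming bonds at the transition state, with O7-C6 expected to stay longer.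

Now we turn to the calculation. The setting, unless another is named: free energy (harmonic, 1 M), ωB97M-V/def2-TZVP//B3LYP-D3(BJ)/def2-SVP, the gas phase, with a barrier measured from the complex of the two partners.

Begin with the two ends of the path, where the calculation arrives at a reaction energy that comes to -81.4 kcal/mol between the minima at the two ends of the path, in free energy (harmonic, 1 M) at ωB97M-V/def2-TZVP//B3LYP-D3(BJ)/def2-SVP in the gas phase. Next comes the climb to the saddle point, and here we have a barrier of 22.9 kcal/mol above the complex of the two partners, in free energy (harmonic, 1 M) at ωB97M-V/def2-TZVP//B3LYP-D3(BJ)/def2-SVP in the gas phase. The blind forecast of 16.0 kcal/mol for the barrier in free energy (harmonic, 1 M) above the complex of the two partners at ωB97M-V/def2-TZVP//B3LYP-D3(BJ)/def2-SVP in the gas phase came out 6.9 kcal/mol too low.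

Now look inside the transition state, at the new bonds one at a time. The optimised structure has C4-C1 measuring 2.48 Å at the transition state. The forecast of 2.15 Å for C4-C1 came out 0.33 Å too short. The same structure has O7-C6 measuring 2.20 Å. For the carbon-oxygen distance, the forecast of 2.35 Å for O7-C6 came out 0.15 Å too long, which counts as a hit. The forecast that C4-C1 would be the shorter of the two forming bonds does not hold: it is the longer one. For scale, the closed ring has C4-C1 measuring 1.44 Å at the product end of the path and O7-C6 measuring 1.35 Å.

How far along is that in terms of bonding? The bond orders are of Wiberg's kind, in the IAO basis and the charges are IAO charges, at B3LYP-D3(BJ)/def2-SVP. In the two forming bonds we meet C4-C1 with a bond order of 0.20 at the transition state and O7-C6 with a bond order of 0.23. The bonds already present in the partners belong here as well, with N2-O7 with a bond order of 1.42, C4-N2 with a bond order of 2.04 and C1-C6 with a bond order of 2.42. Between the partners, partner A has taken up 0.16 e of charge at the transition state, and partner B has given up 0.16 e of charge at the transition state.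

Expressed as a share of the whole change, C4-C1 stands at 17% of its change in bond order at the transition state, and O7-C6 stands at 20% of its change in bond order. At the transition state, O7-C6 and C4-C1 are about equally far along. For the pair, on average the two forming bonds stand at 19% of their change in bond order at the transition state.

That leaves the position of the saddle point on the path. The blind forecast that the transition state would be early holds: the saddle point is early.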